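`[CH2:8]=[CH:6][CH:4]=[CH2:5].FC(F)[CH:1]=[O:7]`

The aldehyde `[O:7]=[CH:1]C(F)F` carries a difluoromethyl group on its carbonyl carbon C1. It meets two dienes that differ in one position, the group on C5. In the hydrogen member the diene is `[CH2:8]=[CH:6][CH:4]=[CH2:5]`, and C5 is a plain methylene end. In the trimethylsiloxy member the diene is `[CH2:8]=[CH:6]/[CH:4]=[CH:5]/O[Si](C)(C)C`, and the oxygen of the group is bonded directly to C5. The reaction of this member as drawn is `C[Si](C)(C)O/[CH:5]=[CH:4]/[CH:6]=[CH2:8].FC(F)[CH:1]=[O:7]>>C[Si](C)(C)O[C@@H:5]1[CH:4]=[CH:6][CH2:8][C@H:1](C(F)F)[O:7]1`. Two bonds form, C8-C1 and C5-O7. The drawn product is a six-membered ring. C1-O7 drops to a single bond, C4-C5 and C8-C6 drop to single bonds as well, and C6-C4 rises to a double bond. The varied group therefore stands on an atom that gains a bond.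

The forecaster reasoned that the difluoromethyl group would make the carbonyl strongly electron-poor. The forecaster reasoned that the rate would then depend on the electron richness of the diene. An oxygen donor on C5 should raise the energy of the filled frontier orbital of the diene. The forecaster expected the trimethylsiloxy member to have the lower barrier, and it guessed a figure for the gap.

For the energies, the level is ωB97M-V/def2-TZVP//B3LYP-D3(BJ)/def2-SVP in the gas phase, the energies are given in electronic energy and a barrier is counted from the separated molecules, unless something else is named. As to the order of the two members, the blind forecast that the trimethylsiloxy member would have the lower barrier holds: the barrier in electronic energy above the separated molecules at ωB97M-V/def2-TZVP//B3LYP-D3(BJ)/def2-SVP in the gas phase for the trimethylsiloxy member, 10.8 kcal/mol, is lower than that for the hydrogen member, 19.5 kcal/mol. The blind forecast of 6.5 kcal/mol for the gap by which the trimethylsiloxy member would lie below the other, both barriers taken in electronic energy above the separated molecules at ωB97M-V/def2-TZVP//B3LYP-D3(BJ)/def2-SVP in the gas phase, came out 2.2 kcal/mol too small. The barrier in electronic energy above the separated molecules at ωB97M-V/def2-TZVP//B3LYP-D3(BJ)/def2-SVP in the gas phase of the trimethylsiloxy member lies 8.7 kcal/mol below that of the hydrogen member.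

In each member the reacting atoms form a ring of six atoms at the transition state, endo with respect to the difluoromethyl group. Bond orders are Wiberg bond orders in the IAO basis and charges are IAO charges, at B3LYP-D3(BJ)/def2-SVP. The transition state is early in both members. The varied group stands on C5, and the bond to ask about next is C5-O7. C5-O7 at the transition state of the trimethylsiloxy member, 2.25 Å, is longer than that bond at the transition state of the hydrogen member, 2.10 Å. The other new bond joins C8 to C1 at the opposite end of the diene. C8-C1 at the transition state of the trimethylsiloxy member, 1.99 Å, is shorter than that bond at the transition state of the hydrogen member, 2.03 Å. Within the trimethylsiloxy member, C8-C1 is further along than C5-O7 at the transition state of the trimethylsiloxy member.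

The charges come next. On the atom that bears the varied group, the charge on C5 at the transition state of the hydrogen member, -0.13 e, is more negative than that at the transition state of the trimethylsiloxy member, 0.21 e. Turning to the oxygen of the aldehyde, the charge on O7 at the transition state of the trimethylsiloxy member, -0.51 e, is more negative than that at the transition state of the hydrogen member, -0.44 e. At the carbonyl carbon, the charge on C1 at the transition state of the hydrogen member, 0.13 e, and that at the transition state of the trimethylsiloxy member, 0.15 e, are about the same.

For the whole step, the reaction energy in electronic energy between the separate, relaxed molecules of the two sides at ωB97M-V/def2-TZVP//B3LYP-D3(BJ)/def2-SVP in the gas phase for the hydrogen member, -33.9 kcal/mol, is higher than that for the trimethylsiloxy member, -38.7 kcal/mol. A second pair of barriers stands beside the first: the barrier in electronic energy above the separated molecules at B3LYP-D3(BJ)/def2-SVP in the gas phase for the trimethylsiloxy member, 3.9 kcal/mol, is lower than that for the hydrogen member, 13.8 kcal/mol.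

And the C5-O7 distance at the transition state, how does it go with the barrier?

In this pair the lower barrier in electronic energy above the separated molecules at ωB97M-V/def2-TZVP//B3LYP-D3(BJ)/def2-SVP in the gas phase goes with the longer C5-O7 distance at the transition state.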